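Question: in the open-chain ether drawn below, which bonds change between which atoms, and what does each reacting atom bear in the product?

Read off the reaction as drawn, `CO/[CH:8]=[CH:4]/[CH:7]=[CH:3]/COC/[CH:5]=[CH:6]/C(F)(F)F>>CO[C@H:8]1[CH:4]=[CH:7][C@H:3]2COC[C@@H:5]2[C@H:6]1C(F)(F)F`, a methoxy group sits on C8, one end of a conjugated diene that runs C8, C4, C7, C3. The other end, C3, bears a methylene group. That methylene group is joined through the ether oxygen to a second methylene group, which sits on C5. C5 is doubly bonded to C6, and C6 bears the trifluoromethyl group. C4 and C7 each carry one hydrogen and no substituent. All three carbon-carbon double bonds are drawn with their chain ends on opposite sides.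

As drawn, from left to right, this step is an intramolecular Diels-Alder reaction.

The single reactant molecule holds both reacting units: the diene, and the C5-C6 double bond as the dienophile, linked by a chain of three atoms, methylene, oxygen, methylene.

Two bonds form: C8-C6 forms, joining the methoxy-bearing carbon to the carbon with the trifluoromethyl group, and C3-C5 forms, joining the two carbons that carry the linking chain. C6-C5 drops to a single bond. C8-C4 drops to a single bond, and so does C7-C3. C4-C7 rises to a double bond.

The product has a new six-membered carbocycle of C8, C4, C7, C3, C5 and C6. A new five-membered ring holds the oxygen and shares C3-C5 with the carbocycle. C8 now bears the methoxy group and one hydrogen, C6 the trifluoromethyl group and one hydrogen, and C3 and C5 one hydrogen each, all four as drawn stereocentres.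

Both barriers count from the reactant at its lowest located minimum, at B3LYP-D3(BJ)/def2-SVP in the gas phase, with geometries and harmonic frequencies of that level; in this class one molecule passes through the saddle point.

Vibrations keep half a quantum each even at absolute zero: the zero-point energy; its change on the way to the saddle point goes into the barrier.

In electronic energy 21.3 kcal/mol, with zero-point energy 21.8 kcal/mol: this reaction's correction comes to +0.5 kcal/mol.

338 reactions counted for the class: a median correction of +0.8 kcal/mol, four in five between +0.4 kcal/mol and +1.1 kcal/mol.

A margin of 0.4 kcal/mol around the electronic barrier plus 0.8 kcal/mol took in at least four in five of these reactions: keep it for a further reaction.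

21.3 kcal/mol plus 0.8 kcal/mol makes 22.1 kcal/mol; computed: 21.8 kcal/mol; the gap, 0.3 kcal/mol, lies inside the margin.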